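`F[C@@H:9]1[CH:3]=[CH:5][CH:4]=[CH:1]1>>F[C:9]1=[CH:3][CH:5]=[CH:4][CH2:1]1`

`FC(F)(F)[C@@H:9]1[CH:3]=[CH:5][CH:4]=[CH:1]1>>FC(F)(F)[C:9]1=[CH:3][CH:5]=[CH:4][CH2:1]1`

As drawn, from left to right, either reaction is a [1,5]-sigmatropic hydrogen shift.

The single change between the two structures is the group on C9: a fluorine atom in the fluoro member, a trifluoromethyl group in the trifluoromethyl member. Each reactant is a substituted cyclopentadiene, a ring of five carbons in the sequence C9, C3, C5, C4, C1. C9 is the one ring carbon outside the double bonds, and it carries H9 as well as the group. In both reactions the H9-C9 bond breaks and the H9-C1 bond forms, with C1 the ring neighbour of C9. In the same step, C9-C3 and C5-C4 each rise to a double bond, while C3-C5 and C4-C1 each drop to a single bond. The changed group sits directly on C9, an atom that loses a bond to hydrogen. Each product is an isomer of its reactant: a cyclopentadiene with the group still on C9, now a doubly bonded ring carbon with no hydrogen, and with C1 as the ring methylene carbon holding H9.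

The level and the medium stay the same throughout: B3LYP-D3(BJ)/def2-SVP, in the gas phase; two barriers that lie 1.0 kcal/mol or less apart count as too close to call; each structure is optimised at B3LYP-D3(BJ)/def2-SVP, and the harmonic frequencies are computed on it at the same level; a barrier means, for both members, the height above the reactant at its lowest located minimum; a zero-point-corrected energy holds the electronic energy and the zero-point energy of the harmonic vibrations.

For the fluoro member the barrier in electronic energy is 25.5 kcal/mol, for the trifluoromethyl member it is 27.1 kcal/mol; between the two lies a gap of 1.6 kcal/mol, the fluoro member being the lower.

In the zero-point-corrected energy, the fluoro member has a barrier of 23.1 kcal/mol and the trifluoromethyl member one of 24.7 kcal/mol: the two lie 1.6 kcal/mol apart, and the fluoro member has the lower barrier.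

With the change of the kind of energy the fluoro member's barrier moves by -2.4 kcal/mol and the trifluoromethyl member's by -2.4 kcal/mol; the gap, the trifluoromethyl member's barrier less the fluoro member's, stays at +1.6 kcal/mol: no move, to the tenth.

Across 146 counted pairs of 105 reactions in this class, the median size of a barrier's move is 3.0 kcal/mol, that of a gap's move 0.1 kcal/mol; 0.2 kcal/mol or less holds for eight of ten gaps; 58 of the pairs have a gap that is called in electronic energy: in the zero-point-corrected energy the order is kept in 56 of these, turned round in none and too close to call in 2; the count holds this pair too.

Turning to a further pair of the class, the estimate of the gap in the zero-point-corrected energy is the gap in electronic energy, to within 0.2 kcal/mol in eight cases of ten; a single barrier is another matter: its median move, 3.0 kcal/mol, is at least twice the gap's, 0.1 kcal/mol; these numbers are on the change of the kind of energy alone, not on how true the harmonic treatment is.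

With 0.0 kcal/mol, the move of this pair's gap lies within the 0.2 kcal/mol that eight of ten keep; the pair's order holds: the fluoro member has the lower barrier in electronic energy and in the zero-point-corrected energy.

How often such an estimate holds was counted on some computed cases of the class; for further cases it may hold less often.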